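`CC(=O)N/[CH:4]=[CH:1]/[CH2:8][CH2:7]/[CH:6]=[CH:3]/C`

Two bonds define this step: C3-C4 forms and C7-C8 breaks. In the reactant `CC(=O)N/[CH:4]=[CH:1]/[CH2:8][CH2:7]/[CH:6]=[CH:3]/C` the chain runs from C4 through C1, C8, C7 and C6 to C3, with a double bond at either end of that chain and the saturated link C7-C8 in its middle. C4 carries the nitrogen atom of the acetamide group, and C3 carries a methyl group. As the ends C3 and C4 are joined, C1-C4 drops to a single bond and C3-C6 drops to a single bond, while C8-C1 rises to a double bond and C6-C7 rises to a double bond. The product `CC(=O)N[C@@H:4]([C@H:3](C)[CH:6]=[CH2:7])[CH:1]=[CH2:8]` therefore has two vinyl groups, one on C4 and one on C3, and both of these carbon atoms are now stereocentres. At the saddle point the reacting atoms form a ring of six atoms in a chair shape.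

The saddle point and the minima on both sides were optimised at B3LYP-D3(BJ)/def2-SVP in the gas phase; every other level enters as a single point on those structures. How high is the barrier at the level of the geometries, and what do the other two levels make of it? What does each level give for the reaction energy? A convention comes before any energy: unless something else is named, an energy here is an electronic energy at B3LYP-D3(BJ)/def2-SVP in the gas phase, and a barrier is counted from the reactant at its lowest located minimum.

For the barriers, with the saddle point and the minima on both sides kept as optimised at B3LYP-D3(BJ)/def2-SVP, the barrier in electronic energy above the reactant at its lowest located minimum in the gas phase comes to 35.5 kcal/mol at B3LYP-D3(BJ)/def2-SVP, 38.0 kcal/mol at PBE0-D3(BJ)/def2-SVP and 36.7 kcal/mol at PBE0-D3(BJ)/def2-TZVP.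

The reaction energies are taken in the same sequence of levels. At the level of the geometries the computation yields a reaction energy in electronic energy between the separate, relaxed molecules of the two sides at B3LYP-D3(BJ)/def2-SVP in the gas phase that comes to 6.0 kcal/mol. The next level has a reaction energy in electronic energy between the separate, relaxed molecules of the two sides at PBE0-D3(BJ)/def2-SVP//B3LYP-D3(BJ)/def2-SVP in the gas phase that comes to 6.4 kcal/mol. The third level has a reaction energy in electronic energy between the separate, relaxed molecules of the two sides at PBE0-D3(BJ)/def2-TZVP//B3LYP-D3(BJ)/def2-SVP in the gas phase that comes to 5.4 kcal/mol.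

There remain the shifts of the barrier against the level of the geometries. For the one, set against B3LYP-D3(BJ)/def2-SVP, PBE0-D3(BJ)/def2-SVP//B3LYP-D3(BJ)/def2-SVP raises the barrier, counted from the reactant at its lowest located minimum, by 2.5 kcal/mol, both in electronic energy in the gas phase. For the other, set against B3LYP-D3(BJ)/def2-SVP, PBE0-D3(BJ)/def2-TZVP//B3LYP-D3(BJ)/def2-SVP raises the barrier, counted from the reactant at its lowest located minimum, by 1.2 kcal/mol, both in electronic energy in the gas phase.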